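The forecaster saw the structures, the bonds that change, the level of theory, the medium and the question; it saw no number of the calculation, neither an energy nor a length. The step before it was `Clc1ccc([NH2+:7][BH3-:3])cc1.C1C[C:2](=[O:1])C1>>Clc1ccc([NH:7][BH2:3])cc1.C1C[CH:2]([OH:1])C1`. The step drawn here, read from left to right, is a transfer of two hydrogens from an amine borane to a carbonyl group. Partner A is `[BH3-:3][NH2+:7]c1ccc(Cl)cc1`, which bears B3, H7, N7 and H3, and partner B is `[O:1]=[C:2]1CCC1`, which bears O1 and C2.

In partner A the nitrogen N7 carries the chloroaryl ring, the hydrogen H7 and one further hydrogen, and it is bonded to the boron B3, which carries three hydrogens, H3 among them. As drawn, N7 bears a positive formal charge and B3 a negative one. Partner B is a ketone whose carbonyl carbon belongs to a four-membered ring. Its carbonyl group consists of C2 doubly bonded to O1. Read from left to right, H3 passes from B3 to C2 and H7 passes from N7 to O1. Two bonds form, H3-C2 and H7-O1, and two break, B3-H3 and H7-N7, while C2-O1 drops to a single bond. B3 and N7 stay bonded to each other; B3 keeps two hydrogens and N7 keeps one. C2 becomes a tetrahedral carbon bearing the former H3, and O1 becomes a hydroxyl oxygen bearing the former H7. The chloroaryl ring and the four-membered ring are drawn alike on both sides.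

The forecaster reasoned that the B3-H3 bond would be hydridic and would deliver readily to the electrophilic carbon. It reasoned that the four-membered ring would make C2 eager to become tetrahedral, and that the H3-C2 bond would therefore be cheap to build. The forecaster thought that the chloroaryl ring would draw electron density from N7. It thought that H7 would be more acidic on that account and that B3-H3 would be somewhat less hydridic as a result. From these effects the forecaster inferred a figure for the barrier above the separated molecules. For the geometry the forecaster expected the motion of H3 to run ahead of the motion of H7. It expected H7-N7 to be only slightly stretched at the transition state. It expected O1 to stay at a long distance from H7, with the proton shifting over afterwards as the oxygen gained basicity. The forecaster concluded that the transition state would be central.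

Unless the sentence names something else, read every energy as electronic energy at ωB97M-V/def2-TZVP on geometries from B3LYP-D3(BJ)/def2-SVP in the gas phase and every barrier as measured from the separated molecules. The calculation assigns the overall change a -21.8 kcal/mol reaction energy at ωB97M-V/def2-TZVP//B3LYP-D3(BJ)/def2-SVP in the gas phase, in electronic energy, between the separate, relaxed molecules of the two sides. The climb to the transition state comes out as a barrier of 6.1 kcal/mol at ωB97M-V/def2-TZVP//B3LYP-D3(BJ)/def2-SVP in the gas phase, in electronic energy, above the separated molecules. The blind forecast of 17.0 kcal/mol for the barrier in electronic energy above the separated molecules at ωB97M-V/def2-TZVP//B3LYP-D3(BJ)/def2-SVP in the gas phase came out 10.9 kcal/mol too high.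

Each molecule pays for its shape at the saddle point: the electronic distortion energy of partner A at B3LYP-D3(BJ)/def2-SVP in the gas phase, 19.3 kcal/mol, is larger than that of partner B, 16.1 kcal/mol. Against that cost stands an electronic interaction energy of -36.0 kcal/mol between the two distorted partners at the transition state at B3LYP-D3(BJ)/def2-SVP in the gas phase. Of the two possible pairings of frontier orbitals, the gap from the HOMO of partner A to the LUMO of partner B at B3LYP-D3(BJ)/def2-SVP, 6.3 eV, is larger than the gap from the HOMO of partner B to the LUMO of partner A at B3LYP-D3(BJ)/def2-SVP, 5.6 eV.

The geometry comes next, starting from the proton. The optimised structures have H7-N7 measuring 1.03 Å at the reactant end of the path and H7-N7 measuring 1.15 Å at the transition state. The forecast of 1.09 Å for H7-N7 came out 0.06 Å too short, which counts as a hit. The other side of the proton shows H7-O1 measuring 1.37 Å. The forecast of 1.65 Å for H7-O1 came out 0.28 Å too long. Around H3 the structures have B3-H3 measuring 1.22 Å at the reactant end of the path and B3-H3 measuring 1.36 Å at the transition state. The new partner of that hydrogen appears with H3-C2 measuring 1.38 Å.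

The charges are IAO charges and the bond orders are of Wiberg's kind, in the IAO basis, at B3LYP-D3(BJ)/def2-SVP. Charge passes between the two molecules: partner A has given up 0.24 e of charge at the transition state, and partner B has taken up 0.24 e of charge at the transition state. At boron the calculation has B3 with a charge of -0.34 e at the reactant end of the path and B3 with a charge of -0.17 e at the transition state. At the carbonyl carbon the pair of values is C2 with a charge of 0.42 e at the reactant end of the path and C2 with a charge of 0.31 e at the transition state.

How far has each bond come? Around H7 the saddle point has H7-N7 with a bond order of 0.59 and H7-O1 with a bond order of 0.29. Around H3 it has B3-H3 with a bond order of 0.53 and H3-C2 with a bond order of 0.41. The heavy-atom framework adds C2-O1 with a bond order of 1.38 and B3-N7 with a bond order of 0.87. Along the path the bonds change in one stage. On the proton side, H7-N7 has made 29% of its change in bond order at the transition state, and H7-O1 has made 30% of its change in bond order. On the side of H3, B3-H3 has made 46% of its change in bond order, and H3-C2 has made 44% of its change in bond order. At the transition state, H7-N7 is less advanced than B3-H3. The four forming and breaking bonds have made 37% of their change in bond order on average at the transition state. The blind forecast that the transition state would be central does not hold: the transition state is early.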